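Which bonds have to be made and broken in `FC(F)[C:1](C(F)F)=[O+:9][O-:5].[OH2:4]>>FC(F)[C:1](C(F)F)([O:9][OH:5])[OH:4]`? C1-O4 forms and O5-H4 forms, while O4-H4 breaks.

As drawn, from left to right, this step is an addition of the O-H bond of a single water or alcohol molecule across a carbonyl oxide, computed in the gas phase.

What are the two molecules on the left? The carbonyl oxide `[O-:5][O+:9]=[C:1](C(F)F)C(F)F` holds a chain of three atoms, C1, O9 and O5. C1 is double-bonded to O9, which carries a formal positive charge, and the end atom O5 carries a formal negative charge. Its partner is water, `[OH2:4]`, whose oxygen O4 bears H4 and a second hydrogen.

What sits at the reacting carbon? C1 bears two difluoromethyl groups. Their four fluorine atoms stand one atom removed from C1.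

What is the one molecule on the right? In `[OH:5][O:9][C:1]([OH:4])(C(F)F)C(F)F`, O4 stands on C1 as a hydroxyl group, and C1-O9 drops to a single bond. C1 now has four single bonds, and the chain from C1 through O9 ends at O5 with the former H4. Neither O9 nor O5 carries a formal charge on this side.

Each reaction energy is the difference between the separate, relaxed molecules of the two sides: what the product side has, less what the reactant side has; the class is one in which two molecules become one; energies, geometries and harmonic frequencies alike come from B3LYP-D3(BJ)/def2-SVP, gas phase; free energies are for ideal gases at 298.15 K, each species at 1 atm. A correction of +15.3 kcal/mol leads from this step's reaction energy of -59.0 kcal/mol in electronic energy to -43.7 kcal/mol in free energy. Two molecules end as one, so free motion has turned into vibration: the entropy term alone comes to +12.3 kcal/mol; zero-point energy and thermal enthalpy make up the other +3.0 kcal/mol of the correction.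

Over all 22,021 computed steps in which two molecules become one, whatever their class, none larger than 28 non-hydrogen atoms, the corrections have their median at +18.1 kcal/mol; +16.1 kcal/mol to +19.7 kcal/mol holds four in five; for a step whose class is not counted, that gives: electronic reaction energy plus 18.1 kcal/mol, margin 2.0 kcal/mol. The margin is too narrow for some kinds of joining, though, whose correction is only about 15 kcal/mol. Narrowed to this class (95 counted steps) the median correction is +15.4 kcal/mol and four in five fall between +13.6 kcal/mol and +16.6 kcal/mol; this step lies inside that range. The class's rule gives a further step's reaction energy in free energy as its electronic reaction energy plus 15.4 kcal/mol, give or take 1.8 kcal/mol, as far as that range reaches from the median; the margins told here describe the correction's spread, not the reaction energy's accuracy.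

For this step the coarser estimate is -40.9 kcal/mol, the computed value -43.7 kcal/mol: 2.8 kcal/mol away, outside the coarser rule's margin of 2.0 kcal/mol. The class's rule yields -59.0 kcal/mol plus 15.4 kcal/mol, that is -43.6 kcal/mol, and leaves 0.1 kcal/mol to the computed -43.7 kcal/mol: inside the class's margin of 1.8 kcal/mol; the nearer estimate is the class's.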